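What happens at the reacting atoms when these two molecules meet?

Start with what sits on those atoms in the drawing, `C[CH:5]=[N+:6]=[N-:1].C/[CH:4]=[N:8]/c1ccc(Cl)cc1>>C[C@H:5]1[N:6]=[N:1][N:8](c2ccc(Cl)cc2)[C@@H:4]1C`. As drawn, from left to right, this step is a 1,3-dipolar cycloaddition of a diazo compound to an imine. In the diazo compound, C5 carries a methyl group and a hydrogen and is double-bonded to N6, which bears a formal positive charge. N6 is double-bonded in turn to the terminal N1, which bears a formal negative charge. In the imine, C4 carries a methyl group and a hydrogen, and its double bond runs to N8, whose other substituent is a para-chlorophenyl group, with the chlorine para to N8. Two bonds form: C5-C4 joins the two carbons, and N1-N8 joins the terminal nitrogen to the imine nitrogen. C5-N6 drops to a single bond, as does C4-N8. The product is a five-membered ring of C5, N6, N1, N8 and C4 that bears no formal charges. C5 and C4 are drawn there as stereocentres.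

One level serves throughout, B3LYP-D3(BJ)/def2-SVP, and the energies are electronic; no structure was relaxed in a solvent model: each such model acts on the gas-phase geometries as they are; a barrier is counted from the separated molecules. For this step a barrier of 10.3 kcal/mol in a conductor-like polarizable continuum model of acetonitrile stands beside one of 9.8 kcal/mol in the SMD (solvation model based on density) continuum model of acetonitrile; the shift with the change of model is -0.5 kcal/mol. In the class as counted, 65 steps, the shifts centre on a median of -0.9 kcal/mol, with eight of ten inside -1.5 kcal/mol to -0.4 kcal/mol; this step belongs to those counted and lies within that span. Turning to a further step of this class, the barrier in the SMD model of acetonitrile is estimated as the one in the conductor-like model of acetonitrile less 0.9 kcal/mol, plus or minus 0.6 kcal/mol (so far does the span reach from its median); the margin is as wide as the shift scatters in the class and says nothing of a model's accuracy; more than half of the median shift is margin here (0.6 kcal/mol of 0.9 kcal/mol): the direction carries to a further step, the size much less so. Worked through for this step, 10.3 kcal/mol less 0.9 kcal/mol equals 9.4 kcal/mol; in the SMD model of acetonitrile the calculation finds 9.8 kcal/mol; the two lie 0.4 kcal/mol apart, inside the margin; with nothing taken off the gap would be 0.5 kcal/mol.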